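`O=[c:9]1[o:2][c:7](-c2ccccn2)[n:5][s:1]1>>O=[C:9]=[O:2].c1ccc([C:7]#[N+:5][S-:1])nc1`

`O=[c:9]1[o:2][c:7](-c2ccccc2Cl)[n:5][s:1]1>>O=[C:9]=[O:2].Clc1ccccc1[C:7]#[N+:5][S-:1]`

Taken from left to right as drawn, each of the two reactions is a loss of carbon dioxide from a 1,3,4-oxathiazol-2-one to a nitrile sulfide.

The 2-pyridyl member and the 2-chlorophenyl member both begin with the same five-membered ring, which runs S1, C9, O2, C7, N5 and back to S1, with a carbonyl oxygen on C9 outside the ring. On the left-hand side of each reaction stands one molecule, the ring compound. On the right-hand side stand two molecules: carbon dioxide, made up of C9, O2 and the carbonyl oxygen, and an open chain running C7, N5, S1. Two ring bonds are gone on the right-hand side: C7-O2 breaks and S1-C9 breaks. The two fragments carry bonds that the left-hand side lacks. C7-N5 is drawn as a triple bond, with a positive formal charge on N5 and a negative one on S1, and C9-O2 rises to a double bond. The one group that is changed sits directly on C7, an atom whose bonds change, on the left-hand and the right-hand side alike. In the 2-pyridyl member it is a pyridine ring, joined through the carbon next to its ring nitrogen. In the 2-chlorophenyl member it is a benzene ring with a chlorine on the carbon next to the point of attachment.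

Reaction energies are ranked with their signs, the more negative being the lower, and not ranked at 1.0 kcal/mol or less apart; structures are not part of the comparison: reactants and products are those of B3LYP-D3(BJ)/def2-SVP, and so are the harmonic frequencies; right-hand side less left-hand side, taken between the separate, relaxed molecules of the two sides: that is either member's reaction energy; what is compared throughout is the reaction energy at B3LYP-D3(BJ)/def2-SVP in the gas phase; zero-point correction means adding, for each molecule, the energy that its harmonic vibrations keep at absolute zero. In electronic energy the reaction energy of the 2-pyridyl member is 14.2 kcal/mol and that of the 2-chlorophenyl member 10.4 kcal/mol: the 2-chlorophenyl member is lower in reaction energy by 3.8 kcal/mol. For the reaction energy in the zero-point-corrected energy the calculation returns 11.7 kcal/mol for the 2-pyridyl member and 8.0 kcal/mol for the 2-chlorophenyl member: the 2-chlorophenyl member is lower in reaction energy by 3.7 kcal/mol. Subtracting the 2-pyridyl member's reaction energy from the 2-chlorophenyl member's gives the energy of a formal exchange: the 2-chlorophenyl member's reaction forwards, the 2-pyridyl member's backwards. As the kind of energy changes, the 2-pyridyl member's reaction energy shifts by -2.5 kcal/mol, the 2-chlorophenyl member's by -2.4 kcal/mol; with its sign, the difference is -3.8 kcal/mol before and -3.7 kcal/mol after the change, 0.1 kcal/mol apart. Within the class (189 counted pairs from 157 reactions), a pair's difference changes by a median of 0.1 kcal/mol, against 2.5 kcal/mol for a reaction energy alone, both as sizes; in eight pairs out of ten the change is 0.1 kcal/mol or less; 50 pairs can be ranked in electronic energy, and in the zero-point-corrected energy the ranking is unchanged in 48, reversed in none and lost, as too close, in 2; this pair is one of the pairs counted for the class. If a pair is a new one of this class, no correction is applied: the difference in electronic energy is taken over in the zero-point-corrected energy, and eight times out of ten that misses by 0.1 kcal/mol or less; in 48 of the 50 ranked pairs the lower member stays the same; single reaction energies are shifted at least twice as much, 2.5 kcal/mol against 0.1 kcal/mol in the median; whether the harmonic treatment is right in itself, these counts do not say. This pair's own difference changes by 0.1 kcal/mol between the two settings, within the rule's 0.1 kcal/mol; the ranking is the same both times: the 2-chlorophenyl member lies lower in electronic energy and in the zero-point-corrected energy.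

How often such an estimate holds was counted on some computed cases of the class; for further cases it may hold less often.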